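The trifluoromethyl member: `C/[N+:6]([CH2-:7])=[CH:9]/[C:1](C)=O.FC(F)(F)[CH:3]=[CH2:8]>>C[N:6]1[CH2:7][CH2:8][C@H:3](C(F)(F)F)[C@H:9]1[C:1](C)=O`. The methyl member: `C/[N+:6]([CH2-:7])=[CH:9]/[C:1](C)=O.C[CH:3]=[CH2:8]>>C[N:6]1[CH2:7][CH2:8][C@H:3](C)[C@H:9]1[C:1](C)=O`. One class holds both reactions shown: taken from left to right as drawn, either one is a 1,3-dipolar cycloaddition of an azomethine ylide to an alkene.

Both reactions start from one and the same azomethine ylide on the left-hand side. In it, N6 carries a methyl group and a positive charge, C7 is a methylene end with a negative charge, and C9, doubly bonded to N6, bears an acetyl group through its carbonyl carbon C1. Beside the ylide stands an alkene, whose terminal methylene carbon C8 is doubly bonded to C3. The right-hand side of each reaction is one molecule with no formal charges, built on a five-membered ring of N6, C7, C8, C3 and C9. Two bonds are present there that the left-hand side lacks: C9-C3 and C7-C8. No link between two atoms is gone, but C3-C8 drops to a single bond, and the double bond at N6 drops to a single bond as well. The trifluoromethyl member and the methyl member differ in one group, the trifluoromethyl group in the one and the methyl group in the other. On the left-hand side this group stands on the alkene carbon C3. On the right-hand side it stands on the ring carbon C3, which is bonded to C8 and C9. On each side it therefore sits directly on an atom whose bonds change.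

The same structures, those optimised at B3LYP-D3(BJ)/def2-SVP, are used at both levels; a reaction energy is, for both members, the difference between the separate, relaxed molecules of the two sides, left-hand side subtracted from right-hand side; which member has the lower, that is the more negative, reaction energy is said only for differences above 1.0 kcal/mol; the reaction energies compared are electronic ones, for the gas phase. The reaction energies at B3LYP/def2-SVP are -46.2 kcal/mol (the trifluoromethyl member) and -43.3 kcal/mol (the methyl member); the difference comes to 2.9 kcal/mol, and the lower value belongs to the trifluoromethyl member. The trifluoromethyl member's reaction energy at B3LYP-D3(BJ)/def2-SVP amounts to -54.6 kcal/mol, the methyl member's to -51.2 kcal/mol: the trifluoromethyl member is lower in reaction energy by 3.4 kcal/mol. On paper, the methyl member's reaction forwards and the trifluoromethyl member's backwards add up to an exchange, whose energy is the methyl member's reaction energy less the trifluoromethyl member's. On going from B3LYP/def2-SVP to B3LYP-D3(BJ)/def2-SVP the reaction energy of the trifluoromethyl member shifts by -8.4 kcal/mol, the one of the methyl member by -7.9 kcal/mol; the difference between the two changes by 0.5 kcal/mol, from +2.9 kcal/mol to +3.4 kcal/mol. The count for this class covers 381 pairs built from 354 reactions: 0.7 kcal/mol is the median size of a difference's change, 7.8 kcal/mol that of a reaction energy's shift; in eight pairs out of ten the change is 1.3 kcal/mol or less; a lower member is named at B3LYP/def2-SVP in 302 pairs; at B3LYP-D3(BJ)/def2-SVP that member stays lower in 269, gives way in 2, and the call is too close in 31; that count includes this pair. If a further pair from the class is to be judged, take the difference at B3LYP-D3(BJ)/def2-SVP to be its value at B3LYP/def2-SVP: within 1.3 kcal/mol of that value eight times out of ten; in 269 of the 302 ranked pairs the lower member stays the same; one reaction energy alone shifts by 7.8 kcal/mol in the median, at least double the 0.7 kcal/mol of a difference; the accuracy of either level is not what these counts test. This pair's own difference changes by 0.5 kcal/mol between the two settings, within the rule's 1.3 kcal/mol; at B3LYP/def2-SVP as at B3LYP-D3(BJ)/def2-SVP, the lower reaction energy belongs to the trifluoromethyl member.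

How often such an estimate holds was counted on some computed cases of the class; for further cases it may hold less often.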